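In `[O-:3][N+:5]#[C:9]Br` the carbon C9 carries a bromine and is drawn with a triple bond to N5, which bears a formal positive charge; O3, at the other end, bears the negative one. In `[CH2:1]=[C:7](C=O)CC` the atom C1 is an unsubstituted methylene end, while C7 holds an ethyl group and an aldehyde group.

Which bonds must change to reach `CC[C@:7]1(C=O)[CH2:1][C:9](Br)=[N:5][O:3]1`? C9-C1 forms and O3-C7 forms. The product is a ring of five atoms, and C7 becomes a carbon with four non-hydrogen neighbours.

How high should the climb be? The forecaster reasoned that the aldehyde group draws electron density out of the alkene and that this would suit a partner with a nucleophilic oxygen end. It thought that the s-cis arrangement would keep aldehyde and double bond conjugated while the ring closes, which should help the barrier somewhat. The bromine was expected to make C9 a better electrophile. Against this, the forecaster judged that building a fully substituted C7 would cost something.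

How much energy should be released? The forecaster argued that two pi bonds would be traded for two sigma bonds and that a charge-separated partner would be relieved. It expected the lost conjugation of the aldehyde group to count against this.

A convention comes before any energy: what follows is electronic energy at ωB97M-V/def2-TZVP on geometries from B3LYP-D3(BJ)/def2-SVP in the gas phase wherever nothing else is named, with each barrier counted from the separated molecules. For the saddle point, with its ring of five reacting atoms, the calculation gives a barrier of 9.5 kcal/mol in electronic energy above the separated molecules at ωB97M-V/def2-TZVP//B3LYP-D3(BJ)/def2-SVP in the gas phase. The blind forecast of 11.0 kcal/mol for the barrier in electronic energy above the separated molecules at ωB97M-V/def2-TZVP//B3LYP-D3(BJ)/def2-SVP in the gas phase came out 1.5 kcal/mol too high, which counts as a hit.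

The other side of the step shows a reaction energy in electronic energy between the separate, relaxed molecules of the two sides at ωB97M-V/def2-TZVP//B3LYP-D3(BJ)/def2-SVP in the gas phase that comes to -55.9 kcal/mol. On the energy of reaction, the blind forecast of -45.0 kcal/mol for the reaction energy in electronic energy between the separate, relaxed molecules of the two sides at ωB97M-V/def2-TZVP//B3LYP-D3(BJ)/def2-SVP in the gas phase came out 10.9 kcal/mol too high.

From where else can the barrier be counted? The two partners form a complex on the way to the saddle point, and from that zero the same saddle point has a barrier of 11.9 kcal/mol in electronic energy above the complex of the two partners at ωB97M-V/def2-TZVP//B3LYP-D3(BJ)/def2-SVP in the gas phase. At the level of the geometries, counted from the complex of the two partners the barrier in electronic energy at B3LYP-D3(BJ)/def2-SVP in the gas phase is 3.7 kcal/mol higher than counted from the separated molecules. Keep basis-set superposition in mind: with a double-zeta basis, partners that sit close use each other's basis functions, so the complex and the saddle point both come out a few kcal/mol too low relative to the separated molecules.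

What do other levels make of the same structures? Side by side, on the geometries optimised at B3LYP-D3(BJ)/def2-SVP, the saddle point's and those of the minima on both sides, the barrier in electronic energy above the separated molecules in the gas phase comes to 4.2 kcal/mol at B3LYP-D3(BJ)/def2-SVP, 2.1 kcal/mol at B3LYP-D3(BJ)/6-31G(d), 6.6 kcal/mol at B3LYP-D3(BJ)/def2-TZVP, 8.0 kcal/mol at M06-2X/6-31G(d) and 9.5 kcal/mol at ωB97M-V/def2-TZVP. Against the level of the geometries themselves, set against B3LYP-D3(BJ)/def2-SVP, B3LYP-D3(BJ)/6-31G(d)//B3LYP-D3(BJ)/def2-SVP lowers the barrier, counted from the separated molecules, by 2.1 kcal/mol, both in electronic energy in the gas phase. With the triple-zeta basis, set against B3LYP-D3(BJ)/def2-SVP, B3LYP-D3(BJ)/def2-TZVP//B3LYP-D3(BJ)/def2-SVP raises the barrier, counted from the separated molecules, by 2.4 kcal/mol, both in electronic energy in the gas phase. With the other functional, set against B3LYP-D3(BJ)/def2-SVP, M06-2X/6-31G(d)//B3LYP-D3(BJ)/def2-SVP raises the barrier, counted from the separated molecules, by 3.8 kcal/mol, both in electronic energy in the gas phase.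

What does a surrounding medium do? For toluene, going from the gas phase to a conductor-like polarizable continuum model of toluene at B3LYP-D3(BJ)/def2-SVP, in electronic energy, moves the barrier, counted from the separated molecules, by 0.7 kcal/mol, which counts as about the same, and going from the gas phase to the SMD (solvation model based on density) continuum model of toluene at B3LYP-D3(BJ)/def2-SVP, in electronic energy, moves the barrier, counted from the separated molecules, by 0.4 kcal/mol, which counts as about the same. For acetonitrile, going from the gas phase to a conductor-like polarizable continuum model of acetonitrile at B3LYP-D3(BJ)/def2-SVP, in electronic energy, raises the barrier, counted from the separated molecules, by 1.3 kcal/mol. In the second model of that solvent, going from the gas phase to the SMD (solvation model based on density) continuum model of acetonitrile at B3LYP-D3(BJ)/def2-SVP, in electronic energy, moves the barrier, counted from the separated molecules, by 0.2 kcal/mol, which counts as about the same.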